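I start with the ring as drawn: `C[C@@H:1]1[CH2:8][C:5](=O)[C@@H:6]1C`. It is a four-membered carbon ring. C5 is the carbonyl carbon. C8 is a methylene group, bonded to C5 on one side and to C1 on the other. C1 carries a methyl group and a hydrogen. C6 also carries a methyl group and a hydrogen, and it sits between C1 and C5. The two methyl-bearing carbons are neighbours in the ring, and both are stereocentres.

Now the products. One is `C[CH:6]=[C:5]=O`, which keeps C6, C5 and the oxygen. The other is `C[CH:1]=[CH2:8]`, which keeps C1 and C8. I compare with the ring. C6-C1 breaks. C8-C5 breaks. C6-C5 rises to a double bond. C1-C8 rises to a double bond. The ring splits across two opposite sides, and the two sides that stay become the double bonds of the fragments. The reacting atoms at the transition state form a ring of four atoms.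

The two breaking bonds are different as drawn. C6-C1 joins the two methyl-bearing carbons. C8-C5 joins the methylene group to the carbonyl carbon. That leaves me with questions. Do these two bonds give way together, or one after the other? Where on the path does the transition state lie? How high is the barrier?

I need conventions to go on. For the energies, the level is B3LYP-D3(BJ)/def2-SVP in the gas phase and the energies are given in electronic energy, unless something else is named; a barrier is counted from the minimum at the reactant end of the path. For the bonds, by bond order is meant the Wiberg bond order in the IAO basis, by charge the IAO charge.

I walk the path from the reactant end. I begin at the start of the stretch and look at the lengths of the two ring bonds that have to go. There, 1% into the stretch of the path in which the bonds change, the electronic energy at B3LYP-D3(BJ)/def2-SVP in the gas phase stands at 17.8 kcal/mol above the minimum at the reactant end of the path; C6-C1 is 1.77 Å long (bond order 0.86), C8-C5 is 1.52 Å long (0.95).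

I commit to that and move on. The next place to look is the top of the profile. I want the same two bonds there, side by side, each with its length and its bond order. The computed path has its top here: 62% into that stretch the energy stands at 52.9 kcal/mol; C6-C1 is 2.72 Å long (bond order 0.25), C8-C5 is 1.72 Å long (0.64).

That gives me the position of the saddle point on the stretch. Now the sequence question. As for the two breaking bonds, along the path C6-C1 changes before C8-C5.

What remains is the height. For the ring opening the calculation finds a barrier of 52.9 kcal/mol in electronic energy above the minimum at the reactant end of the path at B3LYP-D3(BJ)/def2-SVP in the gas phase. A single-point energy on the same geometries yields a barrier of 59.0 kcal/mol in electronic energy above the minimum at the reactant end of the path at ωB97M-V/def2-TZVP//B3LYP-D3(BJ)/def2-SVP in the gas phase.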